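Student: In the step from `C=C(N)C/C=C(\N)O` to `C=C1C[C@H]1C(N)(N)O`, what actually happens to the bonds along the way, and where does the top of the hill lie?

Tutor: Start with the list of bonds, read from the labelled reaction `C=[C:3](C/[CH:4]=[C:1](\N)O)[NH2:2]>>C=[C:3]1C[C@H:4]1[C:1](N)(O)[NH2:2]`. C3-C4 forms. C1-N2 forms. C3-N2 breaks. C1-C4, drawn double in the reactant, drops to a single bond in the product. Now look at what hangs where. N2 is the amino group on C3, and C3 also carries a terminal methylene group through a double bond that stays as drawn. One methylene carbon links C3 to C4. C4 is doubly bonded to C1, and C1 bears an amino group and a hydroxyl group of its own. In the product the amino group N2 has moved from C3 to C1, so C1 now holds two amino groups and the hydroxyl group. C3, C4 and the linking methylene carbon make up a ring of three carbons, with the methylene double bond still attached to C3 outside it. The reacting atoms C1, N2, C3 and C4 form a ring of four atoms at the transition state.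

That leaves several things open. Do the bonds change in one go? Which of them moves first? Where on the path does the transition state lie? How high is the climb?

Two conventions are needed for what comes next: the bond orders are of Wiberg's kind, in the IAO basis, and unless something else is named, an energy here is an electronic energy at B3LYP-D3(BJ)/def2-SVP in the gas phase, and a barrier is counted from the minimum at the reactant end of the path.

On the overall course, along the path the bonds change in one stage. As for the sequence, along the path C1-N2 changes before C3-C4, and along the path C1-N2 changes before C3-N2.

Now walk the path. At the middle of the stretch, look at the three distances around N2 and C3, and ask how much of each contact is there. In the calculation, at 50% of the stretch of the path in which the bonds change the electronic energy at B3LYP-D3(BJ)/def2-SVP in the gas phase is 74.3 kcal/mol above the minimum at the reactant end of the path, with C3-C4 at 1.94 Å (bond order 0.33), C1-N2 at 1.69 Å (0.64), C3-N2 at 1.51 Å (0.89).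

Where is the saddle point relative to that? The computed path shows that the transition state lies at 65% of the stretch of the path in which the bonds change, and judged by how far the bond changes have come, the transition state is late.

Then go on toward the product end and look at the same three bonds again, with an eye on the amino group's old attachment to C3. There, at 97% of the stretch of the path in which the bonds change the electronic energy at B3LYP-D3(BJ)/def2-SVP in the gas phase is 49.5 kcal/mol above the minimum at the reactant end of the path, with C3-C4 at 1.53 Å (bond order 0.95), C1-N2 at 1.48 Å (0.94), C3-N2 at 2.18 Å (0.09).

What remains is the height of the top itself. The path's own model gives a barrier of 81.9 kcal/mol in electronic energy above the minimum at the reactant end of the path at B3LYP-D3(BJ)/def2-SVP in the gas phase. A single-point energy on the same geometries yields a barrier of 79.3 kcal/mol in electronic energy above the minimum at the reactant end of the path at ωB97M-V/def2-TZVP//B3LYP-D3(BJ)/def2-SVP in the gas phase.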